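`C[C@@H:3]1[CH:8]=[C:9](Cl)[O:4]1>>C/[CH:3]=[CH:8]/[C:9](Cl)=[O:4]`

`CN(C)C(=O)[C:9]1=[CH:8][C@@H:3](C)[O:4]1>>CN(C)C(=O)[C:9](/[CH:8]=[CH:3]/C)=[O:4]`

The two reactions shown share their class: either one, taken from left to right as drawn, is a four-electron ring opening of a 2H-oxete.

Both left-hand sides are built on the same four-membered ring of three carbons and one oxygen, with a methyl group on its one saturated carbon and a double bond between the other two carbons. By the labels of the drawing, C3 holds the methyl group, C8 and C9 are the doubly bonded pair, and O4 is bonded to both C9 and C3. Each right-hand side is an open chain running from the methyl group through C3 and C8 to C9, with O4 now a carbonyl oxygen on C9. The O4-C3 bond breaks, and with it the ring is gone. The C8-C3 bond rises to a double bond, the O4-C9 bond rises to a double bond, and the C9-C8 bond drops to a single bond. The one group that is changed stands on C9: a chlorine atom in the chloro member, and in the dimethylcarbamoyl member a dimethylcarbamoyl group joined through its own carbonyl carbon. On both sides it sits directly on an atom whose bonds change: on the left on a doubly bonded ring carbon, on the right on the carbon of the new carbonyl group. The right-hand side of the dimethylcarbamoyl member thus carries two carbonyl groups on adjacent carbons.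

A difference of 1.0 kcal/mol or less is too close to call; above that, the lower reaction energy is the more negative or less positive one; the same structures, those optimised at B3LYP-D3(BJ)/def2-SVP, are used at both levels; only the level changes; the reaction energies stay electronic and in the gas phase; for both members the reaction energy is taken between the reactant and the product, each at its lowest located minimum, right-hand side less left-hand side.

For the reaction energy at M06-2X/def2-TZVP the calculation returns -33.2 kcal/mol for the chloro member and -24.2 kcal/mol for the dimethylcarbamoyl member; the two differ by 9.0 kcal/mol, with the chloro member the lower.

At ωB97M-V/def2-TZVP the chloro member shows a reaction energy of -33.7 kcal/mol, the dimethylcarbamoyl member one of -24.3 kcal/mol; the difference comes to 9.4 kcal/mol, and the lower value belongs to the chloro member.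

The difference, the dimethylcarbamoyl member's reaction energy less the chloro member's, is itself a reaction energy: that of a formal exchange, the dimethylcarbamoyl member's reaction run forwards and the chloro member's run backwards.

Between M06-2X/def2-TZVP and ωB97M-V/def2-TZVP the shifts in reaction energy are -0.5 kcal/mol for the chloro member, -0.1 kcal/mol for the dimethylcarbamoyl member; that takes the difference from +9.0 kcal/mol to +9.4 kcal/mol: a change of 0.4 kcal/mol.

The count for this class covers 368 pairs built from 264 reactions: the median shift of a reaction energy is 0.3 kcal/mol in size, the median change of a difference 0.4 kcal/mol; eight in ten differences change by 0.8 kcal/mol or less; a lower member is named at M06-2X/def2-TZVP in 296 pairs; at ωB97M-V/def2-TZVP that member stays lower in 280, gives way in none, and the call is too close in 16; this pair was itself counted.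

If the pair is a new one of this class, the difference at M06-2X/def2-TZVP serves as the estimate at ωB97M-V/def2-TZVP, to within 0.8 kcal/mol eight times out of ten; the ranking is kept in 280 of 296 ranked pairs; here the difference is no steadier than a single reaction energy, whose median shift is 0.3 kcal/mol against 0.4 kcal/mol; agreement between the two settings is counted; the accuracy of either level is a separate matter.

The rule, applied to this pair, misses by 0.4 kcal/mol, within the 0.8 kcal/mol allowed; the ranking is the same both times: the chloro member lies lower at M06-2X/def2-TZVP and at ωB97M-V/def2-TZVP.

How often such an estimate holds was counted on some computed cases of the class; for further cases it may hold less often.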